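`Fc1ccc([C:9](=[O:6])/[CH:7]=[CH:2]\[O:3][SiH3:8])cc1`

The reactant carries a fluorophenyl ring on the carbonyl carbon C9, and O6 is the carbonyl oxygen on that carbon. Next to C9 stands C7, double-bonded to C2, and C2 bears O3, the oxygen that holds the silyl group Si8. The step as drawn is `Fc1ccc([C:9](=[O:6])/[CH:7]=[CH:2]\[O:3][SiH3:8])cc1>>Fc1ccc(/[C:9]([O:6][SiH3:8])=[CH:7]/[CH:2]=[O:3])cc1`. O6-Si8 forms and O3-Si8 breaks. Along the chain, C9-C7 rises to a double bond and C2-O3 rises to a double bond, while O6-C9 drops to a single bond and C7-C2 drops to a single bond. The product has the silyl group on O6, and C2 is an aldehyde carbon.

The step drawn here, read from left to right, is a 1,5-shift of a silyl group between the two oxygens of a silyl enol ether of a 1,3-dicarbonyl compound.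

The forecaster pictured silicon passing between the two oxygens through a five-coordinate arrangement. It thought that silicon would tolerate this well. It reasoned that no charge would have to build up on carbon. From these points it expected a moderate barrier. For the two ends, the forecaster reasoned that a conjugated aryl ketone should be more stabilised than a conjugated aldehyde. It expected the product to gain from styrene-like conjugation and a more substituted alkene. The forecaster concluded that the ketone preference should win by a small margin, leaving the step slightly uphill.

For the energies that follow, the level is ωB97M-V/def2-TZVP//B3LYP-D3(BJ)/def2-SVP in the gas phase, the energies are given in electronic energy and a barrier is counted from the reactant at its lowest located minimum, unless something else is named. The calculation gives a barrier that comes to 5.7 kcal/mol in electronic energy above the reactant at its lowest located minimum at ωB97M-V/def2-TZVP//B3LYP-D3(BJ)/def2-SVP in the gas phase. The blind forecast of 18.0 kcal/mol for the barrier in electronic energy above the reactant at its lowest located minimum at ωB97M-V/def2-TZVP//B3LYP-D3(BJ)/def2-SVP in the gas phase proved 12.3 kcal/mol too high.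

The count can also begin elsewhere. Taking the end of the path as its starting point, the climb comes out as a barrier that comes to 5.7 kcal/mol in electronic energy above the minimum at the reactant end of the path at ωB97M-V/def2-TZVP//B3LYP-D3(BJ)/def2-SVP in the gas phase.

The next question concerns the method applied to fixed structures. One set of structures, the saddle point and the minima on both sides as optimised at B3LYP-D3(BJ)/def2-SVP, gives a barrier in electronic energy above the reactant at its lowest located minimum in the gas phase of 5.4 kcal/mol at B3LYP-D3(BJ)/def2-SVP, 5.0 kcal/mol at B3LYP/6-31G(d), 5.8 kcal/mol at B3LYP-D3(BJ)/def2-TZVP, 6.0 kcal/mol at ωB97X-D/def2-SVP and 5.7 kcal/mol at ωB97M-V/def2-TZVP. Three of these values can then be set against the level at which the geometries were optimised. Going from B3LYP-D3(BJ)/def2-SVP to B3LYP/6-31G(d)//B3LYP-D3(BJ)/def2-SVP, in electronic energy in the gas phase, moves the barrier, counted from the reactant at its lowest located minimum, by 0.4 kcal/mol: the two values count as about the same. Going from B3LYP-D3(BJ)/def2-SVP to B3LYP-D3(BJ)/def2-TZVP//B3LYP-D3(BJ)/def2-SVP, in electronic energy in the gas phase, moves the barrier, counted from the reactant at its lowest located minimum, by 0.4 kcal/mol: the two values count as about the same. Going from B3LYP-D3(BJ)/def2-SVP to ωB97X-D/def2-SVP//B3LYP-D3(BJ)/def2-SVP, in electronic energy in the gas phase, moves the barrier, counted from the reactant at its lowest located minimum, by 0.6 kcal/mol: the two values count as about the same.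

The step leads to the silyl enol ether of the ketone, with the aldehyde free. The path ends with a 1.5 kcal/mol reaction energy in electronic energy between the minima at the two ends of the path at ωB97M-V/def2-TZVP//B3LYP-D3(BJ)/def2-SVP in the gas phase. The two species show a 1.5 kcal/mol reaction energy in electronic energy between the reactant and the product, each at its lowest located minimum at ωB97M-V/def2-TZVP//B3LYP-D3(BJ)/def2-SVP in the gas phase. The geometries' own method yields a 1.0 kcal/mol reaction energy in electronic energy between the minima at the two ends of the path at B3LYP-D3(BJ)/def2-SVP in the gas phase. The blind forecast of 2.0 kcal/mol for the reaction energy in electronic energy between the reactant and the product, each at its lowest located minimum at ωB97M-V/def2-TZVP//B3LYP-D3(BJ)/def2-SVP in the gas phase proved 0.5 kcal/mol too high, which counts as a hit.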